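`[H]/N=[CH:5]\[CH2:3]/[C:7](=N/[H])[O:9]C`

Take the ring of reacting atoms at the saddle point: which atoms stand in it? Four of them, C3, C5, O9 and C7, and you can find each one in the step as drawn: `[H]/N=[CH:5]\[CH2:3]/[C:7](=N/[H])[O:9]C>>N=[C:7]=[CH2:3].[H]/N=[CH:5]\[O:9]C`. The bonds that change in this step: a carbon-oxygen bond forms, a carbon-carbon bond breaks, a carbon-oxygen bond breaks and a carbon-carbon single bond becomes a double bond; the members of its class, steps that start from one molecule, drawn from two public data sets and recomputed here, share this pattern. For the class it counts which bonds change and which of them share an atom, nothing else in the molecule; no member has more than 10 non-hydrogen atoms.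

What do you have at the start? One open-chain molecule, `[H]/N=[CH:5]\[CH2:3]/[C:7](=N/[H])[O:9]C`, with a backbone of three carbons. C3 is a methylene group in the middle, bonded to C5 and C7. C5 bears one hydrogen and a double bond to a nitrogen that carries a hydrogen. C7 bears a double bond to a second such nitrogen and a single bond to O9, and O9 carries a methyl group. Which bonds change? C7-O9 breaks and C5-O9 forms, which hands O9 with its methyl group from C7 to C5. C3-C5 breaks, and that cuts the backbone. C3-C7 rises to a double bond. What do you get? Two molecules. In `[CH2:3]=[C:7]=N`, C7 stands between C3 and its nitrogen, with a double bond to each. In `[H]/N=[CH:5]\[O:9]C`, C5 now bears O9 in place of C3, and O9 links C5 to the methyl group.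

The two barriers are taken from the minimum at the reactant end of the path; one level serves throughout, B3LYP-D3(BJ)/def2-SVP in the gas phase, for geometries and harmonic frequencies too; in this class one molecule passes through the saddle point. Zero-point energy is what a molecule's vibrations keep at absolute zero; a barrier takes in its change from starting point to saddle point. For this step the calculation gives 81.1 kcal/mol in electronic energy and 76.9 kcal/mol with zero-point energy: its correction is -4.2 kcal/mol. 325 steps of the class are counted: their median correction is -3.1 kcal/mol, and four of five run from -4.3 kcal/mol to -2.0 kcal/mol; this step's correction lies inside that range. To estimate a further step of this class, take 3.1 kcal/mol off its electronic barrier and expect to be within 1.2 kcal/mol, as for at least four in five counted steps. Checked on this step itself: 78.0 kcal/mol from the rule, 76.9 kcal/mol from the calculation, a distance of 1.1 kcal/mol, inside the margin.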